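Start with what is drawn. The first partner, `C[N:4]=[O:8]`, is a nitroso compound: N4 carries a methyl group and is doubly bonded to O8. The second partner, `N[CH:3]=[O:1]`, is an amide: C3 carries an amino group and one hydrogen, and it is doubly bonded to O1. The product `C[N:4]1[O:8][CH:3](N)[O:1]1` is a ring of four atoms made up of N4, O8, C3 and O1, with the methyl group still on N4 and the amino group still on C3. Two new bonds are needed to get there. N4-O1 forms and O8-C3 forms. N4-O8 drops to a single bond, and C3-O1 drops to a single bond as well. With labels the whole change is `C[N:4]=[O:8].N[CH:3]=[O:1]>>C[N:4]1[O:8][CH:3](N)[O:1]1`.

What would one expect from these drawings alone? The forecaster reasoned that two polar double bonds should join through the best pairing of a nucleophilic end with an electrophilic end. It reasoned that the amino group should push electron density onto O1 and should leave C3 a poor electrophile. The forecaster thought that N4 should be the electrophilic end of the nitroso group, so the contact of O1 with N4 was expected to come before the closure of O8 onto C3. The forecaster pictured one saddle point on a path that would run in two stages, the nitrogen-oxygen contact and then the ring closure. The forecaster judged that a small ring of weak single bonds, paid for with two double bonds, should cost energy, so the saddle point was expected to be late. The forecaster argued that an uncatalysed thermal closure onto such a carbonyl group should have a high barrier.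

Now to the calculation, with two conventions set down beforehand. Throughout, energies are given in electronic energy at B3LYP-D3(BJ)/def2-SVP in the gas phase, unless something else is named, and a barrier is counted from the complex of the two partners. Also, by bond order is meant the Wiberg bond order in the IAO basis.

The thing to watch in the molecule is the pair of contacts across the ring, nitroso nitrogen to amide oxygen and nitroso oxygen to amide carbon. In the opening part of the bond-changing stretch the computed path has this: at 26% of the stretch of the path in which the bonds change the electronic energy at B3LYP-D3(BJ)/def2-SVP in the gas phase is 32.5 kcal/mol above the complex of the two partners, with N4-O1 at 2.00 Å (bond order 0.17), O8-C3 at 2.14 Å (0.06).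

Where does the top of the hill lie? As the calculation has it, the transition state comes at 64% of the stretch of the path in which the bonds change. The climb to that point comes out as a 57.2 kcal/mol barrier in electronic energy above the complex of the two partners at B3LYP-D3(BJ)/def2-SVP in the gas phase. A single-point energy on the same geometry gives a 55.5 kcal/mol barrier in electronic energy above the complex of the two partners at ωB97M-V/def2-TZVP//B3LYP-D3(BJ)/def2-SVP in the gas phase. On the height of the hill, the blind forecast of 33.0 kcal/mol for the barrier in electronic energy above the complex of the two partners at B3LYP-D3(BJ)/def2-SVP in the gas phase lies 24.2 kcal/mol under the calculated value.

Past the top, the same two contacts are again the place to look, and at 73% of the stretch of the path in which the bonds change the electronic energy at B3LYP-D3(BJ)/def2-SVP in the gas phase is 55.3 kcal/mol above the complex of the two partners, with N4-O1 at 1.68 Å (bond order 0.74), O8-C3 at 1.75 Å (0.55).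

Next, the position of the saddle point. The blind forecast that the transition state would be late does not hold: judged by how far the bond changes have come, the transition state is central. As for the sequence of the two new bonds, the forecast that N4-O1 would change before O8-C3 along the path has the numbers leaning in its favour: they put N4-O1 ahead, though not by enough on every measure for a firm call. The forecast that the path would run in two stages does not hold: the path has a single stage.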